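The forecaster thought at once of a costly way to lose dihydrogen from an alcohol. The starting material is `CNC(C)[CH:3](C)[OH:1]`, a secondary alcohol whose carbinol carbon C3 carries a methyl group, the hydrogen H3 and the hydroxyl oxygen O1 with its hydrogen H1. The neighbouring carbon bears the methylamino group. The products are the ketone `CNC(C)[C:3](C)=[O:1]` and dihydrogen. As drawn, C3-H3 breaks, O1-H1 breaks, H1-H3 forms, and C3-O1 rises to a double bond. The reacting atoms C3, H3, H1 and O1 make up a ring of four atoms at the saddle point.

The forecaster pictured a hydride-like hydrogen on carbon meeting a proton-like hydrogen on oxygen inside that small ring. It reasoned that orbital overlap in such a ring would be poor. It reasoned too that both bonds to hydrogen are strong and would have to be largely broken before the new bond could pay anything back. The methyl group and the carbon bearing the amino group were thought to steady a positive character growing on C3, which the forecaster judged would take something off the cost. The amino group was expected to do little, since the forecaster thought it sits too far from the new carbonyl to conjugate with it. The barrier was therefore expected to stay very high. Because the two old bonds would need to be nearly gone, the forecaster concluded that the transition state should be late, with both bonds to hydrogen clearly stretched.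

Now to the calculation, starting with geometry. The alcohol begins with C3-H3 at 1.11 Å at the reactant end of the path and O1-H1 at 0.96 Å. The optimised saddle point has C3-H3 at 1.51 Å at the transition state. The forecast of 1.55 Å for C3-H3 was 0.04 Å too long, which counts as a hit. On the oxygen side the same structure shows O1-H1 at 1.36 Å. For this bond, the forecast of 1.25 Å for O1-H1 was 0.11 Å too short, which counts as a hit. The two hydrogens stand with H1-H3 at 1.01 Å, to be set beside H1-H3 at 0.76 Å at the product end of the path. The vibration that carries the molecule over the top has a single imaginary frequency of 2129i cm-1.

Next, the cost of the climb. A word on conventions: what follows is electronic energy at ωB97M-V/def2-TZVP on geometries from B3LYP-D3(BJ)/def2-SVP in the gas phase wherever nothing else is named, with each barrier counted from the minimum at the reactant end of the path. The computed path has a barrier in electronic energy above the minimum at the reactant end of the path at ωB97M-V/def2-TZVP//B3LYP-D3(BJ)/def2-SVP in the gas phase that comes to 86.1 kcal/mol. The blind forecast of 80.0 kcal/mol for the barrier in electronic energy above the minimum at the reactant end of the path at ωB97M-V/def2-TZVP//B3LYP-D3(BJ)/def2-SVP in the gas phase was 6.1 kcal/mol too low.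

What remains is where on the path the saddle point lies. Here by bond order is meant the Wiberg bond order in the IAO basis, by charge the IAO charge, at B3LYP-D3(BJ)/def2-SVP. Counting each bond in turn, C3-H3 has made 62% of its change in bond order at the transition state, and O1-H1 has made 78% of its change in bond order. For the new bond, H1-H3 has made 28% of its change in bond order. Across the set, the three forming and breaking bonds have made 56% of their change in bond order on average. On the position of the saddle point, the blind forecast that the transition state would be late does not hold: this is a central transition state.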